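Student: If a paper quotes a barrier for this cycloaddition, how does that number depend on the level at which it was obtained?

Tutor: Start with the structures, `Cl[C:4]1=[CH:2][CH:5]=[CH:6]C1.C[CH:3]=[O:8]>>C[C@@H:3]1[C@@:4]2(Cl)C[C@H:6]([CH:5]=[CH:2]2)[O:8]1`. The diene `Cl[C:4]1=[CH:2][CH:5]=[CH:6]C1` is a five-membered ring. Its chlorine sits on C4, one end of the diene unit; the other end, C6, carries only a hydrogen, and both ends are tied to the same ring methylene group. The aldehyde `C[CH:3]=[O:8]` has a methyl group on C3, next to the oxygen O8.

Now read the product `C[C@@H:3]1[C@@:4]2(Cl)C[C@H:6]([CH:5]=[CH:2]2)[O:8]1`. Two bonds form: C4-C3 is a new bond, and C6-O8 is a new bond. C4-C2 drops to a single bond, C5-C6 drops to a single bond, C2-C5 rises to a double bond, and C3-O8 drops to a single bond. At the saddle point the reacting atoms form a ring of six atoms, and its shape is endo.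

All stationary points were optimised at B3LYP-D3(BJ)/def2-SVP in the gas phase; the other levels are single points on those geometries. What does a change of basis set do to the barrier, and what does a change to another level altogether do?

A convention comes before any energy: energies are given in electronic energy at B3LYP-D3(BJ)/def2-SVP in the gas phase, unless something else is named, and a barrier is counted from the separated molecules.

Take the shifts to begin with. Staying with the same family of level, going from B3LYP-D3(BJ)/def2-SVP to B3LYP-D3(BJ)/6-31G(d)//B3LYP-D3(BJ)/def2-SVP, in electronic energy in the gas phase, moves the barrier, counted from the separated molecules, by 0.7 kcal/mol, which counts as about the same. For the remaining level, going from B3LYP-D3(BJ)/def2-SVP to PBE0-D3(BJ)/def2-TZVP//B3LYP-D3(BJ)/def2-SVP, in electronic energy in the gas phase, moves the barrier, counted from the separated molecules, by 0.4 kcal/mol, which counts as about the same.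

Then the barriers themselves, in that order. At the geometry's own level the approach of the aldehyde to the diene costs a 16.8 kcal/mol barrier in electronic energy above the separated molecules at B3LYP-D3(BJ)/def2-SVP in the gas phase. The next single point yields a 16.1 kcal/mol barrier in electronic energy above the separated molecules at B3LYP-D3(BJ)/6-31G(d)//B3LYP-D3(BJ)/def2-SVP in the gas phase. The remaining single point has a 17.2 kcal/mol barrier in electronic energy above the separated molecules at PBE0-D3(BJ)/def2-TZVP//B3LYP-D3(BJ)/def2-SVP in the gas phase.

The reaction energies go the same round. For the bicyclic product the calculation finds a reaction energy in electronic energy between the separate, relaxed molecules of the two sides at B3LYP-D3(BJ)/def2-SVP in the gas phase that comes to -9.8 kcal/mol. Next stands a reaction energy in electronic energy between the separate, relaxed molecules of the two sides at B3LYP-D3(BJ)/6-31G(d)//B3LYP-D3(BJ)/def2-SVP in the gas phase that comes to -10.8 kcal/mol. The round closes with a reaction energy in electronic energy between the separate, relaxed molecules of the two sides at PBE0-D3(BJ)/def2-TZVP//B3LYP-D3(BJ)/def2-SVP in the gas phase that comes to -13.0 kcal/mol.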